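Student: Here is the reaction, `CC(C)(C)[C@@H]1C[C@:4]2(C)[N:2]=[CH:3][C@H:9]1[N:6]=[N:8]2>>CC(C)(C)[C@@H]1C[C:4](C)=[N:2][CH:3]=[CH:9]1.[N:6]#[N:8]`: which bonds change in it, and how far does its barrier depend on the calculation?

Tutor: Two bonds have to break, C4-N8 and N6-C9, and the drawing has no bond that forms between atoms previously apart. As drawn, from left to right, this step is a retro-Diels-Alder loss of dinitrogen from the bicyclic adduct of an azine and an alkene. The reactant is a bicycle with C4 and C9 as its bridgeheads, and three bridges of two atoms each join them. One bridge is N8 and N6, linked by a double bond, with N8 on C4 and N6 on C9. A second is N2 and C3, also linked by a double bond, with N2 on C4 and C3 on C9. The third is saturated: a methylene group on C4, and on C9 a ring carbon bearing a tert-butyl group. C4 carries a methyl group, and C9 and C3 carry one hydrogen each. With C4-N8 and N6-C9 broken, N8-N6 rises to a triple bond and leaves as dinitrogen. The other product is a six-membered ring holding one nitrogen. In it, C4-N2 rises to a double bond, C9-C3 rises to a double bond, and C3-N2 drops to a single bond.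

Barriers from the reactant at its lowest located minimum, in electronic energy, in the gas phase, on geometries optimised at B3LYP-D3(BJ)/def2-SVP. 6.9 kcal/mol at B3LYP-D3(BJ)/def2-SVP, 5.5 kcal/mol at B3LYP-D3(BJ)/def2-TZVP: this step's barrier moves by -1.4 kcal/mol between the two. Over 376 steps of the class, computed alike, that change has a median of -1.3 kcal/mol; its middle eight tenths run from -1.5 kcal/mol to -1.1 kcal/mol: this step lies inside that span. The barrier at B3LYP-D3(BJ)/def2-SVP with the class's median added came within 0.2 kcal/mol of the barrier at B3LYP-D3(BJ)/def2-TZVP in eight of ten or more of these steps: allow for as much on a next step of the class. Left as it stands, this step's 6.9 kcal/mol at B3LYP-D3(BJ)/def2-SVP lies 1.4 kcal/mol from its barrier at B3LYP-D3(BJ)/def2-TZVP; the sum with the median, 5.6 kcal/mol, is 0.1 kcal/mol off, within the allowance. The 376 steps counted include this step.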